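Start with what the drawing shows. The reactant `Nc1[nH:1][cH:3]cc1O` is a five-membered ring with one nitrogen, N1, which already carries a hydrogen of its own. On one side of N1 sits C3, a ring carbon bearing H3. On the other side of N1 sits the ring carbon that holds the amino group, and next to that carbon comes the one with the hydroxyl group. The product `NC1=C(O)C=[C-:3][NH2+:1]1` is drawn with two hydrogens and a positive charge on N1 and with a bare, negatively charged C3 beside it. The labelled reaction is `Nc1c(O)c[cH:3][nH:1]1>>NC1=C(O)C=[C-:3][NH2+:1]1`. Two bonds to hydrogen are at stake. C3-H3 breaks. N1-H3 forms. C3 and N1 are direct neighbours, so H3, C3 and N1 make up a ring of three atoms at the transition state.

What would one guess from the drawing alone? The forecaster reasoned that a hydrogen bridging two directly bonded atoms should overlap poorly with both, so the barrier should be large on that ground alone. The forecaster argued that the product gives up the ring's cyclic stabilisation and sets two opposite charges side by side, so the climb would be costlier still. It reasoned that the amino and hydroxyl groups would do nothing to steady the negative charge on C3. From so costly a product the forecaster inferred that the transition state should be late. The forecaster expected C3-H3 to stretch ahead of N1-H3, since H3 would have to leave the carbon before it could reach the nitrogen. The forecaster pictured a single three-centre passage, so the path should run in one stage.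

Two conventions before the numbers. On energies: unless something else is named, an energy here is an electronic energy at B3LYP-D3(BJ)/def2-SVP in the gas phase, and a barrier is counted from the minimum at the reactant end of the path. On bonding: bond orders are Wiberg bond orders in the IAO basis.

Now follow H3 from the carbon end of its trip. The thing to look at is how each of its two partners holds it, and the calculation gives that at 22% of the stretch of the path in which the bonds change the electronic energy at B3LYP-D3(BJ)/def2-SVP in the gas phase is 66.9 kcal/mol above the minimum at the reactant end of the path, with N1-H3 at 1.50 Å (bond order 0.12), C3-H3 at 1.20 Å (0.79).

Next comes the top of the path. For its place, the transition state lies at 58% of the stretch of the path in which the bonds change. The calculation gives a barrier of 87.5 kcal/mol in electronic energy above the minimum at the reactant end of the path at B3LYP-D3(BJ)/def2-SVP in the gas phase. A second energy on the same geometries gives a barrier of 84.7 kcal/mol in electronic energy above the minimum at the reactant end of the path at ωB97M-V/def2-TZVP//B3LYP-D3(BJ)/def2-SVP in the gas phase. On the height: the blind forecast of 68.0 kcal/mol for the barrier in electronic energy above the minimum at the reactant end of the path at B3LYP-D3(BJ)/def2-SVP in the gas phase came out 19.5 kcal/mol too low. On the position: the blind forecast that the transition state would be late holds: judged by how far the bond changes have come, the transition state is late.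

How do the two bonds to H3 share the work? According to the calculation, C3-H3 reaches half of its change at 48% of the stretch of the path in which the bonds change, and N1-H3 reaches half of its change at 52% of that stretch. On the sequence: the blind forecast that C3-H3 would change before N1-H3 along the path stays open: the calculation does not settle it.

Beyond the top, look at H3 once more, now near the nitrogen end, and at the energy there. The calculation finds that at 91% of the stretch of the path in which the bonds change the electronic energy at B3LYP-D3(BJ)/def2-SVP in the gas phase is 80.1 kcal/mol above the minimum at the reactant end of the path, with N1-H3 at 1.05 Å (bond order 0.79), C3-H3 at 1.76 Å (0.07).

On the shape of the whole path: the blind forecast that the path would run in one stage holds: the path has a single stage.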